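`CC(C)(C)[N:7]=[N+:1]=[N-:2].COC[CH:9]=[CH2:4]>>COC[C@H:9]1[N:7](C(C)(C)C)[N:1]=[N:2][CH2:4]1`

`c1ccc(C[N:7]=[N+:1]=[N-:2])cc1.COC[CH:9]=[CH2:4]>>COC[C@H:9]1[N:7](Cc2ccccc2)[N:1]=[N:2][CH2:4]1`

Read from left to right, both reactions drawn here are of one class: each is a 1,3-dipolar cycloaddition of an azide to an alkene.

Both reactions share one alkene, allyl methyl ether, and one reacting unit, the azide chain of N7, N1 and N2. In that chain, N7 is the nitrogen that carries the substituent, N1 is the central nitrogen with a formal positive charge, and N2 is the end nitrogen with a formal negative charge. The alkene is a double bond between C9 and C4: C9 bears one hydrogen and the methoxymethyl group, and C4 is the unsubstituted methylene end. In the tert-butyl member and in the benzyl member alike, two bonds form, N7-C9 and N2-C4, and none breaks. N7-N1 drops to a single bond, and C9-C4 drops to a single bond. The one group that is changed sits directly on N7, an atom that takes a new bond. In the tert-butyl member, N7 is attached to a carbon bearing three methyl groups; in the benzyl member, N7 is attached to a methylene carbon bearing a phenyl ring. Each product is a neutral five-membered ring, a triazoline, running through N7, N1, N2, C4 and C9, with a double bond between N1 and N2. C9 is a stereocentre in each product, and its methoxymethyl group stands on the ring carbon bonded to N7, which keeps its tert-butyl or benzyl group.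

The zero of both barriers is the separated molecules; one set of geometries, from B3LYP-D3(BJ)/def2-SVP, serves both levels; at 1.0 kcal/mol or less a gap counts as too close to call; all barriers here are electronic energies in the gas phase. The barriers at B3LYP-D3(BJ)/def2-SVP are 12.3 kcal/mol for the tert-butyl member and 10.2 kcal/mol for the benzyl member; the benzyl member's is the lower by 2.1 kcal/mol. The tert-butyl member comes to a barrier of 19.5 kcal/mol at ωB97M-V/def2-TZVP, the benzyl member to one of 17.7 kcal/mol; the gap is 1.8 kcal/mol, and the lower barrier is the benzyl member's. From B3LYP-D3(BJ)/def2-SVP to ωB97M-V/def2-TZVP the tert-butyl member's barrier moves by +7.2 kcal/mol and the benzyl member's by +7.5 kcal/mol; the gap, the benzyl member's barrier less the tert-butyl member's, goes from -2.1 kcal/mol to -1.8 kcal/mol: a move of 0.3 kcal/mol. Taking the counted pairs of the class together, 490 pairs of 505 reactions, by size, the median move is 6.2 kcal/mol for a barrier and 0.4 kcal/mol for a gap, and eight gaps of ten move by 0.8 kcal/mol or less; 278 of the pairs have a gap that is called at B3LYP-D3(BJ)/def2-SVP: at ωB97M-V/def2-TZVP the order is kept in 240 of these, turned round in none and too close to call in 38; this pair is one of those counted. Where a further pair of the class comes in, what the gap is at B3LYP-D3(BJ)/def2-SVP serves as the estimate at ωB97M-V/def2-TZVP, and eight of ten stay within 0.8 kcal/mol of that; the barriers themselves move at least twice as far: 6.2 kcal/mol in the median against 0.4 kcal/mol; these numbers are on the change of level alone, not on how true either level is. With 0.3 kcal/mol, the move of this pair's gap lies within the allowance of 0.8 kcal/mol; the benzyl member has the lower barrier at B3LYP-D3(BJ)/def2-SVP and at ωB97M-V/def2-TZVP alike: the order holds.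

How often such an estimate holds was counted on some computed cases of the class; for further cases it may hold less often.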